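Put the two reactions side by side and one reactant is common to both: `Cl[C:3]#[N+:2][N-:7]c1ccccc1`, a chain of C3, N2 and N7 with a chlorine on C3 and a phenyl ring on N7. The alkene is `[CH2:5]=[CH:1]C` in the methyl member and `[CH2:5]=[CH:1]C=O` in the formyl member. Each alkene has a bare methylene end, C5, and a substituted end, C1. As drawn, C3-C5 forms at the methylene end and N7-C1 forms at the substituted end. C5-C1, the alkene double bond, drops to a single bond, and the C3-N2 triple bond drops to a double bond. The products are `C[C@@H:1]1[CH2:5][C:3](Cl)=[N:2][N:7]1c1ccccc1` and `O=C[C@H:1]1[CH2:5][C:3](Cl)=[N:2][N:7]1c1ccccc1`, each drawn with a five-membered ring. The one group that changes sits directly on C1, an atom that takes on a new bond. The formyl group brings a carbon-oxygen double bond next to the alkene, and the methyl group brings none.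

How high is the barrier in each member, and what does that one group do to it? The forecaster reasoned that the main interaction would run from the filled orbital of the chain into the empty orbital of the alkene. It expected the formyl group to pull that empty orbital down and to weight it toward C5. The forecaster thought the methyl group would push that orbital up and give no useful bias. The forecaster concluded that the formyl member would have the lower barrier, and it guessed the size of the gap.

Unless something else is named, an energy here is an electronic energy at ωB97M-V/def2-TZVP on geometries from B3LYP-D3(BJ)/def2-SVP in the gas phase, and a barrier is counted from the separated molecules. On the direction of the effect, the blind forecast that the formyl member would have the lower barrier holds: the barrier in electronic energy above the separated molecules at ωB97M-V/def2-TZVP//B3LYP-D3(BJ)/def2-SVP in the gas phase for the methyl member, 3.4 kcal/mol, is higher than that for the formyl member, -1.2 kcal/mol. The blind forecast of 4.5 kcal/mol for the gap by which the formyl member would lie below the other, both barriers taken in electronic energy above the separated molecules at ωB97M-V/def2-TZVP//B3LYP-D3(BJ)/def2-SVP in the gas phase, came out 0.1 kcal/mol too small, which counts as a hit. Going from the methyl member to the formyl member, the barrier in electronic energy above the separated molecules at ωB97M-V/def2-TZVP//B3LYP-D3(BJ)/def2-SVP in the gas phase of the formyl member lies 4.6 kcal/mol below that of the methyl member.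

Now the saddle points themselves. The changed group stands on C1. The bond to ask about next is N7-C1. How far has it come in each member? The bond orders are of Wiberg's kind, in the IAO basis, at B3LYP-D3(BJ)/def2-SVP. In the calculation, N7-C1 has made 14% of its change in bond order at the transition state of the methyl member, while N7-C1 has made 9% of its change in bond order at the transition state of the formyl member.

The other new bond is C3-C5, at the end of the alkene that carries no group. The optimised structures have 2.38 Å for C3-C5 and 2.59 Å for N7-C1 at the transition state of the methyl member, and 2.41 Å for C3-C5 and 2.61 Å for N7-C1 at the transition state of the formyl member. The two members are about the same in the N7-C1 distance and the share of its change in bond order that C3-C5 has made, all at the transition state. As for where the saddle points stand on the path, the transition state is early in both members.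

Beyond the saddle point lies the product ring in each member. Comparing the two ends of the reaction, the reaction energy in electronic energy between the separate, relaxed molecules of the two sides at ωB97M-V/def2-TZVP//B3LYP-D3(BJ)/def2-SVP in the gas phase for the formyl member, -73.0 kcal/mol, is higher than that for the methyl member, -77.1 kcal/mol. One more pair of barrier numbers remains to set beside the first. The barrier in electronic energy above the separated molecules at B3LYP-D3(BJ)/def2-SVP in the gas phase for the methyl member, -0.7 kcal/mol, is higher than that for the formyl member, -5.9 kcal/mol.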